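In `C[C:5]1=[CH:3][CH2:8][CH:9]=[C:2](Cc2ccccc2)[CH2:4]1` a methyl group sits on C5 and a benzyl group on C2, and both of these carbons belong to a six-membered carbocycle. The ring holds two double bonds, C3-C5 and C2-C9, and two methylene carbons, C4 and C8, with two ring atoms between them on either side. C4 is bonded to C5 and to C2, so this methylene stands next to both substituted carbons. C8 is bonded to C3 and C9, each of which bears one hydrogen, so no substituent stands next to it. The benzyl group brings a phenyl ring, joined through its own methylene carbon, and neither that ring nor that carbon has a bond that changes in this step.

The reaction as drawn is `C[C:5]1=[CH:3][CH2:8][CH:9]=[C:2](Cc2ccccc2)[CH2:4]1>>C[c:5]1[cH:3][cH:8][cH:9][c:2](Cc2ccccc2)[cH:4]1.[H][H]`. The right side holds `C[c:5]1[cH:3][cH:8][cH:9][c:2](Cc2ccccc2)[cH:4]1`, a benzene ring with the methyl and benzyl groups separated by C4, and the hydrogen molecule `[H][H]`. One hydrogen leaves each methylene carbon: C8-H8 breaks and C4-H4 breaks. H8 and H4 start on two carbons that share no bond, and H8-H4 forms between them, so the two hydrogens leave as one molecule in the same step. C4 and C8 each keep one hydrogen. Within the ring, C8-C3, C8-C9, C5-C4 and C4-C2 gain double-bond character, while C3-C5 and C2-C9, drawn as double bonds on the left, take their place in the benzene ring on the right. Every bond of the ring thus has a part in the step. What remains to be asked is how high the barrier of this step stands.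

Each number in a solvent rests on single points at the gas-phase geometries, in electronic energy at B3LYP-D3(BJ)/def2-SVP, and is set against the gas phase; the barrier is counted from the minimum at the reactant end of the path; up to 0.5 kcal/mol counts as about the same. The calculation finds a barrier of 47.2 kcal/mol in the gas phase. With the conductor-like model, acetonitrile lowers the barrier by 0.4 kcal/mol; toluene lowers it by 0.2 kcal/mol: both count as about the same as in the gas phase. With SMD, acetonitrile lowers the barrier by 0.2 kcal/mol; toluene raises it by 0.1 kcal/mol: both count as about the same as in the gas phase. For each solvent the two continuum models, the conductor-like one and SMD, give barriers within 0.5 kcal/mol of each other. Charges are IAO charges. The named atoms are the ring carbons C2, C3, C4, C5, C8 and C9 with the hydrogens H8 and H4: C8-H8 and C4-H4 break, H8-H4 forms, C8-C3, C8-C9, C5-C4 and C4-C2 gain double-bond character, and C3-C5 and C2-C9 take their place in the benzene ring. Signs aside, the named atoms bear 0.36 e less charge at the transition state than at the reactant end of the path. In every 100 steps computed alike whose named atoms bear over 0.10 e less charge, signs aside, at the transition state, acetonitrile in the conductor-like model lowers the barrier in 31, raises it in 34 and leaves it about the same in 35: this step belongs to the 35 with about the same barrier; in SMD acetonitrile leaves this step's barrier about the same.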